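How far along its path does the saddle point of this step lie, and does the step go with the others of its class?

Begin at the reactant end of the path, before any bond has started to change, and take the reaction as drawn: `CC(=O)N[C@H]1C[C@@H:2]2[N:5]=[N:3][C@@:8]1(C)[N:9]=[N:1]2>>CC(=O)N[C@H]1C[CH:2]=[N:5][N:3]=[C:8]1C.[N:1]#[N:9]`. As drawn, from left to right, this step is a retro-Diels-Alder loss of dinitrogen from the bicyclic adduct of an azine and an alkene.

On the left stands one molecule, a bicycle whose two bridgehead atoms are the carbons C2 and C8. Three bridges of two atoms each run between them. One bridge is the N5-N3 double bond, with N5 bound to C2 and N3 bound to C8. A second bridge is the N9-N1 double bond, with N1 bound to C2 and N9 bound to C8. The third bridge has two carbons: a methylene group bound to C2, and, bound to C8, a ring carbon that carries one hydrogen and an acetylamino group, attached through its nitrogen.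

Now look at what each bridgehead bears. C2 has one hydrogen, and its carbon neighbour is the methylene group. C8 has a methyl group and no hydrogen, and its carbon neighbour is the ring carbon with the acetylamino group. The nitrogens N1 and N9 carry no substituent.

On the right stand two molecules. One is dinitrogen, made of N1 and N9. The other is a six-membered ring of C2, N5, N3, C8 and the two carbons of the third bridge. The methyl group stays on C8, the hydrogen stays on C2, and the acetylamino group stays on its ring carbon.

Two bonds break in the same step, C8-N9 and N1-C2, and the drawing shows no new bond between atoms that were apart. The bonds that remain change their drawn order. N9-N1 rises to a triple bond and leaves as dinitrogen. C8-N3 rises to a double bond. C2-N5 rises to a double bond. N5-N3 drops to a single bond. Of the two breaking bonds, C8-N9 joins a nitrogen to the carbon with the methyl group, and N1-C2 joins a nitrogen to the carbon with the hydrogen.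

How far a bond has come means the share that it has made of its change in Wiberg bond order between the path's two ends; energies are electronic, at B3LYP-D3(BJ)/def2-SVP, in the gas phase, counted from the minimum at the reactant end of the path. 9.5 kcal/mol up to the saddle point, -34.4 kcal/mol from end to end of the path. The saddle point has C8-N9 at 1.83 Å (bond order 0.54) and N1-C2 at 1.79 Å (bond order 0.58). 42%: so far, on the mean, the two breaking bonds have come at the saddle point; over 376 steps of the class, computed alike, the median is 39%, and the middle eight tenths run from 36% to 42%: this step lies at the upper edge of that span, within a point of its end. Halved at the median of their reaction energies, -35.3 kcal/mol, these steps show a median of 38% at the saddle points of the more downhill half and of 39% in the other half: within a point of each other: in this class the two halves do not part; this step is of the less downhill half. Beside two other classes computed alike, from the most downhill on, each with its median reaction energy and the median of how far the bonds have come at its saddle points: this step's own class, 376 steps: -35.3 kcal/mol, 39%; 198 steps of the kind a transfer of two hydrogens from formic acid to a carbonyl group, drawn as one step: -17.6 kcal/mol, 42%; 106 steps of the kind a cheletropic loss of sulfur dioxide from a 2,7-dihydrothiepine 1,1-dioxide to a hexa-1,3,5-triene whose middle double bond is cis along the chain: +12.3 kcal/mol, 64%. In this step's class the bonds have come within 3 points of the class's median in eight of ten or more of the steps: so much to allow for on a next step of the class. At the more reliable ωB97M-V/def2-TZVP the median reaction energy for the cheletropic loss of sulfur dioxide from a 2,7-dihydrothiepine 1,1-dioxide to a hexa-1,3,5-triene whose middle double bond is cis along the chain would be about +22 kcal/mol in place of +12.3 kcal/mol.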